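Notes to self, starting from the drawing. In `O=[C:5]=[CH:3]Br`, C3 carries a bromine and a hydrogen, and C5 next to it carries only its terminal oxygen. In `COCC[CH:9]=[O:4]`, C9 is the aldehyde carbon, double-bonded to O4, with a hydrogen and a methoxyethyl chain on it. The ether oxygen of that chain sits two carbons away from C9. The new bonds are C3-C9 and C5-O4, while C3-C5 and C9-O4 each drop to a single bond. The product `COCC[C@H:9]1[O:4][C:5](=O)[C@H:3]1Br` has a four-membered ring. Bromine stays on C3 and the chain stays on C9.

The step drawn here, read from left to right, is a [2+2] cycloaddition of a ketene with a carbonyl compound to a beta-lactone.

The forecaster reasoned that the addition would be concerted and asynchronous, with the oxygen-carbon bond running ahead of the carbon-carbon bond. It reasoned that bromine should make C5 more electrophilic and should stabilise the incipient enolate. The forecaster assumed that the ether oxygen would be too remote to matter, so the aldehyde should act as an ordinary unactivated one. The forecaster thought that the absence of a Lewis acid would keep the barrier up and that the halogen would bring it down somewhat.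

For the overall energy, the forecaster argued that trading two pi bonds for two sigma bonds should pay well. It expected the four-membered lactone ring and the loss of the stabilised heterocumulene to take back a good deal of that gain. The forecaster concluded that the step should be clearly exothermic but not enormously so.

Now the energies. What follows is electronic energy at ωB97M-V/def2-TZVP on geometries from B3LYP-D3(BJ)/def2-SVP in the gas phase wherever nothing else is named, with each barrier counted from the separated molecules. For this saddle point the calculation arrives at a barrier in electronic energy above the separated molecules at ωB97M-V/def2-TZVP//B3LYP-D3(BJ)/def2-SVP in the gas phase that comes to 26.1 kcal/mol. The blind forecast of 27.0 kcal/mol for the barrier in electronic energy above the separated molecules at ωB97M-V/def2-TZVP//B3LYP-D3(BJ)/def2-SVP in the gas phase came out 0.9 kcal/mol too high, which counts as a hit.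

For the step as a whole, the calculation has a -37.8 kcal/mol reaction energy in electronic energy between the separate, relaxed molecules of the two sides at ωB97M-V/def2-TZVP//B3LYP-D3(BJ)/def2-SVP in the gas phase. The blind forecast of -22.0 kcal/mol for the reaction energy in electronic energy between the separate, relaxed molecules of the two sides at ωB97M-V/def2-TZVP//B3LYP-D3(BJ)/def2-SVP in the gas phase came out 15.8 kcal/mol too high.

What about other levels on the same structures? Keeping the structures of the saddle point and of the minima on both sides as B3LYP-D3(BJ)/def2-SVP gave them, the barrier in electronic energy above the separated molecules in the gas phase is 20.7 kcal/mol at B3LYP-D3(BJ)/def2-SVP, 26.6 kcal/mol at B3LYP/6-31G(d), 23.7 kcal/mol at M06-2X/6-31G(d), 24.7 kcal/mol at ωB97X-D/def2-SVP and 26.1 kcal/mol at ωB97M-V/def2-TZVP. Now the shifts, one at a time. First, going from B3LYP-D3(BJ)/def2-SVP to B3LYP/6-31G(d)//B3LYP-D3(BJ)/def2-SVP, in electronic energy in the gas phase, raises the barrier, counted from the separated molecules, by 5.9 kcal/mol. Next, going from B3LYP-D3(BJ)/def2-SVP to M06-2X/6-31G(d)//B3LYP-D3(BJ)/def2-SVP, in electronic energy in the gas phase, raises the barrier, counted from the separated molecules, by 3.0 kcal/mol. Finally, going from B3LYP-D3(BJ)/def2-SVP to ωB97X-D/def2-SVP//B3LYP-D3(BJ)/def2-SVP, in electronic energy in the gas phase, raises the barrier, counted from the separated molecules, by 3.9 kcal/mol.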